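In `C[CH:2](C)[CH:7]=O.CC(C)(N)[NH2:1]>>CC(C)(N)[NH:1][CH:7]=O.C[CH2:2]C`, N1-C7 and H1-C2 have to be made and N1-H1 and C2-C7 have to be broken. Take the two molecules one at a time. In `C[CH:2](C)[CH:7]=O`, C7 is the aldehyde carbon, with its oxygen and its own hydrogen, and it sits on C2, a carbon that carries two methyl groups and one hydrogen. In `CC(C)(N)[NH2:1]`, N1 is one of two amino nitrogens on a single carbon, which also carries two methyl groups, and H1 is one of the hydrogens on N1. Reading across the arrow, the formyl group leaves carbon and lands on nitrogen, while a hydrogen goes the opposite way, from nitrogen to carbon. That gives `CC(C)(N)[NH:1][CH:7]=O`, with C7 on N1, and `C[CH2:2]C`, with the former H1 on C2. The second amino group, the methyl groups and the carbon-oxygen double bond appear on both sides as drawn. For a chemist this is a swap across four atoms: N1, H1, C2 and C7. At the transition state the reacting atoms form a ring of four atoms.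

Three things are worth asking before anyone sets up this reaction. How high is the climb? Where on the path does the transition state lie? And do the bonds change together or one after the other?

To put heights on this, what follows is electronic energy at B3LYP-D3(BJ)/def2-SVP in the gas phase wherever nothing else is named, with each barrier counted from the complex of the two partners. By bond order is meant the Wiberg bond order in the IAO basis, by charge the IAO charge.

Start near the reactant end and look at the gap between N1 and C7, and at the gap between H1 and C2. At 2% of the stretch of the path in which the bonds change the electronic energy at B3LYP-D3(BJ)/def2-SVP in the gas phase is 12.8 kcal/mol above the complex of the two partners, with H1-C2 at 2.68 Å (bond order 0.00), N1-C7 at 2.12 Å (0.23), N1-H1 at 1.02 Å (0.92), C2-C7 at 1.54 Å (0.94).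

The next place to look is the top of the climb. Where does the transition state lie? The transition state lies at 66% of the stretch of the path in which the bonds change, and judged by how far the bond changes have come, the transition state is central. The things to look at there are the distances from H1 to N1 and to C2, and the bond order of C2-C7. At 66% of the stretch of the path in which the bonds change the electronic energy at B3LYP-D3(BJ)/def2-SVP in the gas phase is 65.8 kcal/mol above the complex of the two partners, with H1-C2 at 1.55 Å (bond order 0.26), N1-C7 at 1.55 Å (0.80), N1-H1 at 1.20 Å (0.53), C2-C7 at 2.19 Å (0.36). The point at 66% of that stretch is not the path's end: its energy stands 78.7 kcal/mol above the minimum at the product end of the path. Over the step as a whole the calculation finds a reaction energy of -12.9 kcal/mol in electronic energy between the minima at the two ends of the path at B3LYP-D3(BJ)/def2-SVP in the gas phase.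

How high is the climb? The calculation puts it at a 65.8 kcal/mol barrier in electronic energy above the complex of the two partners at B3LYP-D3(BJ)/def2-SVP in the gas phase, beside a 71.2 kcal/mol barrier in electronic energy above the complex of the two partners at ωB97M-V/def2-TZVP//B3LYP-D3(BJ)/def2-SVP in the gas phase.

And do the bonds change together or one after the other? Along the path the bonds change in one stage. Within that stage, the new carbon-nitrogen bond is the one to watch: along the path N1-C7 changes before H1-C2, and along the path N1-C7 changes before N1-H1. For the hydrogen on its way across, along the path N1-H1 and H1-C2 change together. On the bonds between heavy atoms, N1-C7 reaches half of its change at 45% of the stretch of the path in which the bonds change, and C2-C7 reaches half of its change at 62% of that stretch. On the two bonds to the moving hydrogen, N1-H1 reaches half of its change at 67% of that stretch, and H1-C2 reaches half of its change at 70% of that stretch.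

Which bonds have come how far at the top of the climb? N1-C7 and C2-C7 are about equally far along at the transition state, and C2-C7 is further along than H1-C2 at the transition state.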